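The ring in which the bonds change has five atoms, and the reaction as drawn carries their labels: `Clc1ccc([CH:8]=[N+:1]=[N-:2])cc1.COC[C:3]#[CH:5]>>COC[C:3]1=[CH:5][C@@H:8](c2ccc(Cl)cc2)[N:1]=[N:2]1`. The step drawn here, read from left to right, is a 1,3-dipolar cycloaddition of a diazo compound to an alkyne. Throughout, bond orders are Wiberg bond orders in the IAO basis.

In the diazo compound, C8 carries a hydrogen and the chlorophenyl group and is joined to N1, which is joined in turn to the terminal N2. As drawn, N1 bears the formal positive charge and N2 the formal negative charge. In the alkyne, C5 is the terminal carbon with its hydrogen, and C3 carries the methoxymethyl group through its methylene carbon. Reading round the ring gives C8, N1, N2, C3, C5 and back to C8. Two bonds form, C8-C5 and N2-C3, and they close that ring, with C5 joined to C8 and C3 joined to N2. C8-N1, drawn double on the left, drops to a single bond. C5-C3, drawn triple on the left, stands double in the ring on the right. Each atom on the left is found again on the right: C5 keeps its hydrogen, C3 its methoxymethyl group, and C8 its hydrogen and chlorophenyl group. N1 and N2 carry no formal charge in the ring as drawn.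

What stands open is where the transition state lies, how high it stands and how far the two forming bonds have come there. The discussion stays with the calculated path of this one step, and for its energies, unless something else is named, barriers are counted from the complex of the two partners and given in electronic energy, in the gas phase, at B3LYP-D3(BJ)/def2-SVP.

Where on the path does the transition state lie? The transition state comes at 31% of the stretch of the path in which the bonds change. In the calculated structure the pairs to look at are C8 with C5 and N2 with C3: once 31% of the stretch of the path in which the bonds change lies behind, the electronic energy at B3LYP-D3(BJ)/def2-SVP in the gas phase has come to 16.4 kcal/mol above the complex of the two partners; C8-C5 measures 2.21 Å (bond order 0.31), N2-C3 measures 2.32 Å (0.25).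

How high does the transition state stand? The calculation finds a barrier that comes to 16.4 kcal/mol above the complex of the two partners, in electronic energy at B3LYP-D3(BJ)/def2-SVP in the gas phase. Beside it stands a barrier that comes to 18.5 kcal/mol above the complex of the two partners, in electronic energy at ωB97M-V/def2-TZVP//B3LYP-D3(BJ)/def2-SVP in the gas phase.

How far have the two forming bonds come at the transition state? Early or late is judged here by the bond orders: on average the two forming bonds have come 27% of their way at the transition state (early under 40%, late over 60%), which makes it early; the place on the way, in per cent of the stretch, is a second measure. Along the path the bonds change in one stage.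

What do C8-C5 and N2-C3 measure beyond the transition state? Once 96% of the stretch of the path in which the bonds change lies behind, the electronic energy at B3LYP-D3(BJ)/def2-SVP in the gas phase has come to 32.2 kcal/mol below the complex of the two partners; C8-C5 measures 1.55 Å (bond order 0.98), N2-C3 measures 1.58 Å (0.96). The path goes on beyond the point at 96% of that stretch: the energy there is still 12.8 kcal/mol above the minimum at the product end of the path. The calculation assigns the step a -45.0 kcal/mol reaction energy between the minima at the two ends of the path, in electronic energy at B3LYP-D3(BJ)/def2-SVP in the gas phase.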